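Which bonds have to be made and broken in `C[C@@H:4](c1ccc(F)cc1)[CH2:9][O:1][CH:8]=[O:3]>>C[C:4](c1ccc(F)cc1)=[CH2:9].[O:1]=[CH:8][OH:3]`?

As drawn, from left to right, this step is an ester pyrolysis (syn elimination of an acid from a carboxylic or carbonic ester).

Read the labels with me and you can name them yourself. H4-O3 forms, and it is the one new bond between two atoms that were apart on the left. H4-C4 breaks, and C9-O1 breaks. What happens to the bonds lying between those? C4-C9 rises to a double bond. O1-C8 rises to a double bond, and C8-O3 drops to a single bond.

What do you have on the left? One molecule, the formate ester `C[C@H:4]([CH2:9][O:1][CH:8]=[O:3])c1ccc(F)cc1`. Its oxygen O1 is bonded to C9, a methylene carbon, and O3 is the carbonyl oxygen on C8. C4 is the carbon that bears H4, and it also carries a methyl group and a para-fluorophenyl group. As drawn, C4 is a stereocentre in the ester, and in the alkene it is a carbon of the double bond.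

And on the right? You have two molecules: the alkene `[CH2:9]=[C:4](C)c1ccc(F)cc1`, whose methylene end is C9, and formic acid `[O:1]=[CH:8][OH:3]`. Look at how the two oxygens have traded roles: O1 is the carbonyl oxygen of the acid, and O3 is its hydroxyl oxygen, carrying the former H4. At the transition state the reacting atoms form a ring of six atoms.

In this class one molecule becomes two; the geometries, the harmonic frequencies and the energies all come from one level, B3LYP-D3(BJ)/def2-SVP in the gas phase; each reaction energy is the difference between the separate, relaxed molecules of the two sides: what the product side has, less what the reactant side has. This step's reaction energy: 16.5 kcal/mol in electronic energy, 13.4 kcal/mol with zero-point energy; the correction is -3.1 kcal/mol. The correction is a change in zero-point energy, the energy that every vibration keeps even at absolute zero: where one molecule splits, some of its vibrations turn into translation and rotation of the two parts, which takes from the product side's zero-point energy. Whatever the class, over 8,144 computed steps in which one molecule becomes two, the largest with 24 non-hydrogen atoms, the middle one of the corrections is -3.8 kcal/mol; four in five stay between -5.0 kcal/mol and -2.4 kcal/mol; a step of an unknown class can go by this: take 3.8 kcal/mol off its electronic reaction energy, give or take 1.4 kcal/mol. For the 226 steps counted in this class alone the correction has a median of -3.0 kcal/mol and spans -3.5 kcal/mol to -2.4 kcal/mol in four cases of five; the step told here stands inside that range. On a further step of the class the estimate of the reaction energy with zero-point energy is its electronic reaction energy less 3.0 kcal/mol, give or take 0.6 kcal/mol, that range's farthest reach from its median; such a margin covers the correction alone and says nothing of how accurate either reaction energy is. Worked on this step, the rule by the count of molecules gives 12.7 kcal/mol; computed: 13.4 kcal/mol; 0.7 kcal/mol apart, inside the count's margin of 1.4 kcal/mol. By the class's median, 16.5 kcal/mol less 3.0 kcal/mol, the estimate for this step is 13.5 kcal/mol: a gap of 0.1 kcal/mol to the computed 13.4 kcal/mol, inside the class's margin of 0.6 kcal/mol; the nearer estimate is the class's.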